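What could the forecaster see? The structures, the level, the medium and the bonds that change. What could it not see? Any number from the calculation. I start where it started. `C1CC1[N+:4](=[CH2:5])[O-:1].CCC[C:7]#[C:8]C>>CCC[C:7]1=[C:8](C)[CH2:5][N:4](C2CC2)[O:1]1` is the step. The step drawn here, read from left to right, is a 1,3-dipolar cycloaddition of a nitrone to an alkyne. Partner A is `[CH2:5]=[N+:4]([O-:1])C1CC1`, which bears O1, N4 and C5, and partner B is `C[C:8]#[C:7]CCC`, which bears C7 and C8.

Now I read the drawing. N4 carries the cyclopropyl group and a formal plus charge. O1 hangs on N4 with a formal minus charge. C5 is a methylene end, double-bonded to N4. On the other molecule, C7 carries the propyl group and C8 carries the methyl group. A triple bond joins them. Two bonds form: C5-C8 and O1-C7. That closes a ring of five atoms: O1, N4, C5, C8 and C7. In that ring, C7 stands next to O1 and C8 stands next to C5. C5-N4 drops to a single bond. C7 and C8 stay joined by a double bond in the product. The cyclopropyl ring, a ring of three atoms, is drawn unchanged on both sides. The propyl chain and the methyl group come through untouched as well. That is all the drawing gives me.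

Now I follow what the forecaster reasoned. The forecaster reasoned that the alkyne had no push-pull substituent. It expected a small frontier-orbital gain from that. The forecaster thought that bending the linear alkyne would cost real energy. It expected a barrier raised by both of these. The forecaster mistook C5 for the more nucleophilic end, which in a nitrone is the oxygen. It expected C5-C8 to be the shorter of the two forming distances at the transition state. The forecaster assumed that the carbon-oxygen bond would form later. It expected O1-C7 to be the longer distance there. The forecaster reasoned that the step would be strongly exothermic. It concluded that the transition state should be early.

I leave those lines standing and turn to the calculation. The path runs in one stage. I go to the saddle point and take one forming bond at a time. The optimised structure has a C5-C8 distance of 2.14 Å at the transition state. The forecast of 2.22 Å for C5-C8 is 0.08 Å longer than the calculated value and counts as a hit. The other forming bond stands at an O1-C7 distance of 2.17 Å. The forecast of 2.35 Å for O1-C7 is 0.18 Å longer than the calculated value. In the closed ring I find a C5-C8 distance of 1.51 Å at the product end of the path and an O1-C7 distance of 1.38 Å.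

Distances give me one view of the saddle point. Bond orders give another. By bond order is meant the Wiberg bond order in the IAO basis, by charge the IAO charge, at B3LYP-D3(BJ)/def2-SVP. The new bonds stand at a C5-C8 bond order of 0.36 at the transition state and an O1-C7 bond order of 0.28. The bonds already in place carry a C5-N4 bond order of 1.37, a C8-C7 bond order of 2.41 and an N4-O1 bond order of 1.23. I check one atom on each partner. On partner A I compare O1 with a charge of -0.52 e at the reactant end of the path and O1 with a charge of -0.45 e at the transition state. On partner B I compare C7 with a charge of -0.06 e at the reactant end of the path and C7 with a charge of 0.00 e at the transition state. How far have the new bonds come? C5-C8 has covered 36% of the way to its product bond order. O1-C7 has covered 28% of the way to its product bond order. The two forming bonds have made 32% of their change in bond order on average. The calculation assigns a synchronicity of 0.86 at the transition state. That brings me to where the transition state sits on the path. The blind forecast that the transition state would be early holds: this is an early transition state.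

Now I need energies. The setting, unless another is named: enthalpy, ωB97M-V/def2-TZVP//B3LYP-D3(BJ)/def2-SVP, the gas phase, with a barrier measured from the separated molecules. What does it cost to bend the two partners into this shape? The electronic distortion energy of partner A at B3LYP-D3(BJ)/def2-SVP in the gas phase, 13.0 kcal/mol, is larger than that of partner B, 11.7 kcal/mol. The interaction between them enters next. The 13.0 kcal/mol of electronic energy to distort partner A, the 11.7 kcal/mol of electronic energy to distort partner B and the electronic interaction energy of -13.7 kcal/mol between them add up to the barrier of 11.0 kcal/mol in electronic energy above the separated molecules at B3LYP-D3(BJ)/def2-SVP in the gas phase. Which orbital pair lies closer in energy? The gap from the HOMO of partner B to the LUMO of partner A at B3LYP-D3(BJ)/def2-SVP, 6.0 eV, is smaller than the gap from the HOMO of partner A to the LUMO of partner B at B3LYP-D3(BJ)/def2-SVP, 7.3 eV. What does the step come to as a whole? The calculation arrives at a reaction energy of -47.8 kcal/mol in enthalpy between the separate, relaxed molecules of the two sides at ωB97M-V/def2-TZVP//B3LYP-D3(BJ)/def2-SVP in the gas phase. One question remains: how high is the climb? On the geometries optimised at B3LYP-D3(BJ)/def2-SVP, the saddle point's and those of the minima on both sides, the barrier in enthalpy above the separated molecules in the gas phase comes to 11.6 kcal/mol at B3LYP-D3(BJ)/def2-SVP, 15.9 kcal/mol at B3LYP-D3(BJ)/def2-TZVP, 10.5 kcal/mol at PBE0-D3(BJ)/def2-SVP, 14.2 kcal/mol at ωB97X-D/def2-SVP and 16.4 kcal/mol at ωB97M-V/def2-TZVP. The blind forecast of 16.0 kcal/mol for the barrier in enthalpy above the separated molecules at ωB97M-V/def2-TZVP//B3LYP-D3(BJ)/def2-SVP in the gas phase lies 0.4 kcal/mol under the calculated value and counts as a hit.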